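Which bonds have to be made and broken in `C1CC1C[S@@H+:1][SiH2-:5]>>C1CC1C[S:1][SiH3:5]`? Si5-H1 has to form and S1-H1 has to break; H1 is the one atom that changes partners.

The step drawn here, read from left to right, is a shift of a hydrogen from sulfur to silicon in the Lewis adduct of a silylene with a single thiol molecule, the second half of the insertion into the S-H bond, computed in the gas phase.

What sits at the reacting atoms in the reactant? S1 bears a formal positive charge and three substituents: H1, Si5 and the methylene carbon of a cyclopropylmethyl group. Si5 bears a formal negative charge and, beside S1, two hydrogens. The ring of that group has three carbons, and the methylene carbon joins it to S1.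

What is new in the product `[SiH3:5][S:1]CC1CC1`? The Si5-H1 bond is new: Si5 now bears three hydrogens and S1, and S1 bears Si5 and the methylene carbon. Neither atom carries a formal charge.

Gas phase, electronic energies, barriers from the reactant at its lowest located minimum; the geometries come from B3LYP-D3(BJ)/def2-SVP. 15.6 kcal/mol at B3LYP/def2-SVP, 16.5 kcal/mol at B3LYP-D3(BJ)/def2-SVP: this step's barrier moves by +0.9 kcal/mol between the two. In its class 141 steps are computed alike, median move +0.7 kcal/mol; eight of ten of those steps lie between -0.7 kcal/mol and +2.0 kcal/mol: this step lies inside that span. Here the allowance outweighs the class's median move, +0.7 kcal/mol; what carries over to a next step computed alike is the barrier at B3LYP/def2-SVP plus the class's median, with an allowance of 1.4 kcal/mol, as an estimate of the barrier at B3LYP-D3(BJ)/def2-SVP: for eight of ten or more of the counted steps the allowance was enough. This step's own barriers, 15.6 kcal/mol at B3LYP/def2-SVP and 16.5 kcal/mol at B3LYP-D3(BJ)/def2-SVP, differ by 0.9 kcal/mol; counting the median in, the sum is 16.3 kcal/mol, the distance 0.2 kcal/mol: within the allowance. This step is one of the 141 steps counted.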